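`C[C:8](=O)[O:2]/[C:9](C)=[CH:4]\[C:6](C)=[N:5]\C(F)(F)F>>C[C:8](=O)[N:5](C(F)(F)F)/[C:6](C)=[CH:4]\[C:9](C)=[O:2]`

`CC/[N:5]=[C:6](C)/[CH:4]=[C:9](/C)[O:2][C:8](C)=O>>CC[N:5](/[C:6](C)=[CH:4]\[C:9](C)=[O:2])[C:8](C)=O`

As drawn, from left to right, either reaction is a 1,5-shift of an acyl group from oxygen to nitrogen.

One group separates the two structures: the substituent on N5 is a trifluoromethyl group in the trifluoromethyl member and an ethyl group in the ethyl member. Each reactant is an open chain in which O2 carries an acetyl group through its carbonyl carbon C8. O2 is also bonded to C9, which bears a methyl group and is double-bonded to C4. C4 carries one hydrogen and is bonded to C6, which bears a second methyl group and is double-bonded to N5. In both reactions the bond N5-C8 forms and the bond O2-C8 breaks. Along the chain, C9-O2 rises to a double bond, C6-C4 rises to a double bond, C4-C9 drops to a single bond and N5-C6 drops to a single bond. The varied group stands directly on a reacting atom: N5 gains the bond to C8 and keeps its bond to that group. Each product has N5 bonded to three carbons: C6, C8 and the attached carbon of the varied group. C8 remains an acetyl carbonyl carbon, now on nitrogen. C9 and O2 make up a ketone carbonyl, with C9 keeping its methyl group, and C4 and C6 are joined by a carbon-carbon double bond.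

Each structure is the one optimised at B3LYP-D3(BJ)/def2-SVP, whatever the level of its energy; two barriers that lie 1.0 kcal/mol or less apart count as too close to call; the barriers are given in electronic energy, in the gas phase; both members' barriers are counted from the reactant at its lowest located minimum. At M06-2X/def2-TZVP the calculation gives 17.4 kcal/mol for the trifluoromethyl member and 8.3 kcal/mol for the ethyl member: the two lie 9.1 kcal/mol apart, and the ethyl member has the lower barrier. The barriers at ωB97M-V/def2-TZVP are 16.0 kcal/mol for the trifluoromethyl member and 7.9 kcal/mol for the ethyl member: the ethyl member has the lower barrier, by 8.1 kcal/mol. Going from M06-2X/def2-TZVP to ωB97M-V/def2-TZVP, the barrier of the trifluoromethyl member moves by -1.4 kcal/mol, that of the ethyl member by -0.4 kcal/mol; the ethyl member's barrier less the trifluoromethyl member's makes a gap of -9.1 kcal/mol before the change and of -8.1 kcal/mol after, a move of 1.0 kcal/mol. Among 151 counted pairs that 137 reactions of the class form, the sizes of the moves have these medians: 0.8 kcal/mol for a barrier, 0.2 kcal/mol for a gap; for eight of ten gaps the move is 0.4 kcal/mol or less; where the gap is called at M06-2X/def2-TZVP, in 95 pairs, the order holds at ωB97M-V/def2-TZVP in 93, turns in none and is too close to call in 2; the class's count takes in this pair too. With a further pair of the class in view, the gap at M06-2X/def2-TZVP carries over to ωB97M-V/def2-TZVP as it is, within 0.4 kcal/mol in eight cases of ten; a single barrier is another matter: its median move, 0.8 kcal/mol, is at least twice the gap's, 0.2 kcal/mol; how true either level is lies outside these numbers. With 1.0 kcal/mol, the move of this pair's gap lies beyond the allowance of 0.4 kcal/mol; the ethyl member has the lower barrier at M06-2X/def2-TZVP and at ωB97M-V/def2-TZVP alike: the order holds.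

How often such an estimate holds was counted on some computed cases of the class; for further cases it may hold less often.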